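The 3-fluorophenyl member: `[F:4][C:5][F:8].CC(C)(c1cccc(F)c1)[C:7]#[CH:1]>>CC(C)(c1cccc(F)c1)[C:7]1=[CH:1][C@@:5]1([F:4])[F:8]`

The 4-(trifluoromethyl)phenyl member: `[F:4][C:5][F:8].CC(C)(c1ccc(C(F)(F)F)cc1)[C:7]#[CH:1]>>CC(C)(c1ccc(C(F)(F)F)cc1)[C:7]1=[CH:1][C@@:5]1([F:4])[F:8]`

Each of the two reactions drawn here, read from left to right, is an addition of a singlet carbene to an alkyne (a cyclopropene forms).

One group separates these two reactions: the 3-fluorophenyl member has a fluorine on the aryl ring, meta to the ring's point of attachment, and the 4-(trifluoromethyl)phenyl member has a trifluoromethyl group on that ring, para to it. Everything else in the two drawings is identical. One partner is the same in both, difluorocarbene: a single carbon, C5, bonded to two fluorines, F4 and F8, and to nothing else. The other partner is a terminal alkyne. Its triple bond runs between C1, which bears the hydrogen, and C7, which is bonded to a quaternary carbon. That quaternary carbon also holds two methyl groups and the aryl ring. Two bonds form in both reactions, C5-C1 and C5-C7, and none breaks. C1-C7, a triple bond in the alkyne, is drawn as a double bond in the product. The quaternary carbon stands between the aryl ring and C7, so the changed group is neither on a reacting atom nor next to one; it sits further off. Each product is a cyclopropene, with a three-membered ring of C1, C5 and C7 and both fluorines on C5.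

All barriers here are electronic energies in the gas phase; the zero of both barriers is the separated molecules; the geometries come from B3LYP-D3(BJ)/def2-SVP for both levels; two barriers that lie 1.0 kcal/mol or less apart count as too close to call.

The barriers at B3LYP/def2-SVP are 10.1 kcal/mol for the 3-fluorophenyl member and 9.1 kcal/mol for the 4-(trifluoromethyl)phenyl member; the gap, 1.0 kcal/mol, is too close to call.

At B3LYP-D3(BJ)/def2-SVP one finds a barrier of 5.7 kcal/mol for the 3-fluorophenyl member and of 4.1 kcal/mol for the 4-(trifluoromethyl)phenyl member, a gap of 1.6 kcal/mol with the 4-(trifluoromethyl)phenyl member as the lower.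

The barriers move by -4.4 kcal/mol for the 3-fluorophenyl member and by -5.0 kcal/mol for the 4-(trifluoromethyl)phenyl member between B3LYP/def2-SVP and B3LYP-D3(BJ)/def2-SVP; with its sign, as the 4-(trifluoromethyl)phenyl member's barrier less the 3-fluorophenyl member's, the gap reads -1.0 kcal/mol and then -1.6 kcal/mol: a move of 0.6 kcal/mol.

Over 44 counted pairs, made of 32 reactions of this class, a gap moves by 0.5 kcal/mol in the median where a barrier moves by 4.4 kcal/mol (sizes alone), and by 0.8 kcal/mol or less in eight pairs of ten; among the 12 pairs with a called gap at B3LYP/def2-SVP the order is the same at B3LYP-D3(BJ)/def2-SVP for 10, the other way round for none and too close to call for 2; this pair is among those counted.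

For a further pair of this class, the gap at B3LYP/def2-SVP carries over to B3LYP-D3(BJ)/def2-SVP as it is, within 0.8 kcal/mol in eight cases of ten; the barriers themselves move at least twice as far: 4.4 kcal/mol in the median against 0.5 kcal/mol; these numbers are on the change of level alone, not on how true either level is.

This pair's gap moves by 0.6 kcal/mol, within the allowance of 0.8 kcal/mol; and an order that cannot be called at B3LYP/def2-SVP is called at B3LYP-D3(BJ)/def2-SVP: the lower barrier is the 4-(trifluoromethyl)phenyl member's.

How often such an estimate holds was counted on some computed cases of the class; for further cases it may hold less often.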